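`C=[C:3](C)[O:1][C:9](=O)[NH2:4]`

Let us draw the ring on the board: O1, C3, N4 and C9, four atoms, and every bond that changes lies among them. The starting molecule is `C=[C:3](C)[O:1][C:9](=O)[NH2:4]`. In it C3 carries a methyl group and a terminal methylene group and is bonded to O1. O1 is bonded to C9, and C9 bears a carbonyl oxygen and the amino nitrogen N4. So three sides of the ring are bonds as drawn, namely C3-O1, the link from O1 to C9, and C9-N4. The fourth side, from C3 to N4, is open.

On the product side we have `C=[C:3](C)[NH2:4]` and `O=[C:9]=[O:1]`. Reading across, C3-N4 forms, C3-O1 breaks and C9-N4 breaks. The nitrogen changes its carbon partner from C9 to C3, and C9 leaves with both of its oxygens as a separate molecule.

What do we want to know? Where along the path does the transition state lie? How do the exchange at C3 and the release of nitrogen from C9 stand relative to each other? How high is the climb? And how many stages does the path have?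

Two conventions for the board. On the bonds, by bond order is meant the Wiberg bond order in the IAO basis. On the energies, unless something else is named, an energy here is an electronic energy at B3LYP-D3(BJ)/def2-SVP in the gas phase, and a barrier is counted from the minimum at the reactant end of the path.

We take the number of stages at once: the path runs in one stage. Next we locate the top, and the transition state comes at 40% of the stretch of the path in which the bonds change. As for its character, judged by how far the bond changes have come, the transition state is central. At C3 one partner arrives while another departs, and the calculation finds that C3-O1 and C3-N4 are about equally far along at the transition state. The markers for these two bonds go on the board side by side: C3-O1 is half changed at 40% of the stretch of the path in which the bonds change, and C3-N4 is half changed at 42% of that stretch. For the third bond, C9-N4 is half changed at 62% of that stretch.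

Now the height. The path itself has a barrier of 59.8 kcal/mol in electronic energy above the minimum at the reactant end of the path at B3LYP-D3(BJ)/def2-SVP in the gas phase. A single-point energy on the same geometries yields a barrier of 60.0 kcal/mol in electronic energy above the minimum at the reactant end of the path at ωB97M-V/def2-TZVP//B3LYP-D3(BJ)/def2-SVP in the gas phase.

We step past the top and look at all three sides of the ring at once. What does C3 hold on to there, and what still ties N4 to C9? In the computed path, at 49% of the stretch of the path in which the bonds change the electronic energy at B3LYP-D3(BJ)/def2-SVP in the gas phase is 55.2 kcal/mol above the minimum at the reactant end of the path, with C3-N4 at 1.74 Å (bond order 0.72), C3-O1 at 1.91 Å (0.29), C9-N4 at 1.55 Å (0.75).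

What remains to look at is the product end. There the question is how the two fragments stand to each other across the former ring, and where the energy lies relative to our starting minimum. We watch the distance from N4 to C9 in particular, the remaining tie between the two product molecules. Close to the end of the stretch, at 99% of that stretch the energy is -0.6 kcal/mol, with C3-N4 at 1.41 Å (bond order 1.08), C3-O1 at 2.55 Å (0.00), C9-N4 at 2.16 Å (0.16).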